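Two bonds have to form in `Clc1ccc([C:3]#[N+:9][S-:7])cc1.C[C:4](C=O)=[CH2:1]>>C[C@:4]1(C=O)[C:3](c2ccc(Cl)cc2)=[N:9][S:7][CH2:1]1`: C3-C4 and S7-C1. C4-C1 drops to a single bond. C3-N9 is drawn triple in `[S-][N+]#Cc1ccc(Cl)cc1` and double in `C[C@@]1(C=O)CSN=C1c1ccc(Cl)cc1`. The product has a five-membered ring, with sulfur bonded to nitrogen.

The step drawn here, read from left to right, is a 1,3-dipolar cycloaddition of a nitrile sulfide to an alkene.

Note to self: what does "the barrier" of this step actually mean? How high is the saddle point? How far does that figure move with the kind of energy, and how far with the level and the medium?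

Convention for everything below: what follows is electronic energy at ωB97M-V/def2-TZVP on geometries from B3LYP-D3(BJ)/def2-SVP in the gas phase wherever nothing else is named, with each barrier counted from the separated molecules. Bare electronic energy puts the step at a barrier of 5.7 kcal/mol in electronic energy above the separated molecules at ωB97M-V/def2-TZVP//B3LYP-D3(BJ)/def2-SVP in the gas phase. With zero-point energy in, the step stands at a barrier of 6.5 kcal/mol in electronic energy with zero-point energy above the separated molecules at ωB97M-V/def2-TZVP//B3LYP-D3(BJ)/def2-SVP in the gas phase.

The heat of activation is the heat taken up at constant pressure in carrying the reactants to the saddle point. Here the step has a barrier of 6.1 kcal/mol in enthalpy above the separated molecules at ωB97M-V/def2-TZVP//B3LYP-D3(BJ)/def2-SVP in the gas phase.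

Now free energy, with every mode harmonic: the step shows a barrier of 19.0 kcal/mol in free energy (harmonic, 1 atm) above the separated molecules at ωB97M-V/def2-TZVP//B3LYP-D3(BJ)/def2-SVP in the gas phase. Treating the low modes after Grimme, the step has a barrier of 19.8 kcal/mol in free energy (low modes after Grimme, 1 atm) above the separated molecules at ωB97M-V/def2-TZVP//B3LYP-D3(BJ)/def2-SVP in the gas phase. Switching the standard state of the harmonic figure gives a barrier of 17.1 kcal/mol in free energy (harmonic, 1 M) above the separated molecules at ωB97M-V/def2-TZVP//B3LYP-D3(BJ)/def2-SVP in the gas phase. The same switch on the Grimme figure gives a barrier of 17.9 kcal/mol in free energy (low modes after Grimme, 1 M) above the separated molecules at ωB97M-V/def2-TZVP//B3LYP-D3(BJ)/def2-SVP in the gas phase.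

Next question: what happens with the structures frozen and only the method swapped? Keeping the structures of the saddle point and of the minima on both sides as B3LYP-D3(BJ)/def2-SVP gave them, the barrier in electronic energy above the separated molecules in the gas phase is 2.4 kcal/mol at B3LYP-D3(BJ)/def2-SVP, 5.9 kcal/mol at M06-2X/6-311+G(d,p), 5.8 kcal/mol at M06-2X/6-31G(d), 8.3 kcal/mol at ωB97X-D/def2-TZVP and 5.7 kcal/mol at ωB97M-V/def2-TZVP. Taken one at a time, set against B3LYP-D3(BJ)/def2-SVP, M06-2X/6-311+G(d,p)//B3LYP-D3(BJ)/def2-SVP raises the barrier, counted from the separated molecules, by 3.5 kcal/mol, both in electronic energy in the gas phase. Next, set against B3LYP-D3(BJ)/def2-SVP, M06-2X/6-31G(d)//B3LYP-D3(BJ)/def2-SVP raises the barrier, counted from the separated molecules, by 3.4 kcal/mol, both in electronic energy in the gas phase. And for the third, set against B3LYP-D3(BJ)/def2-SVP, ωB97X-D/def2-TZVP//B3LYP-D3(BJ)/def2-SVP raises the barrier, counted from the separated molecules, by 5.9 kcal/mol, both in electronic energy in the gas phase.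

Last question: what does a continuum medium do to the climb? Take the first solvent: going from the gas phase to a conductor-like polarizable continuum model of toluene at B3LYP-D3(BJ)/def2-SVP, in electronic energy, raises the barrier, counted from the separated molecules, by 1.4 kcal/mol. Its second model: going from the gas phase to the SMD (solvation model based on density) continuum model of toluene at B3LYP-D3(BJ)/def2-SVP, in electronic energy, raises the barrier, counted from the separated molecules, by 2.8 kcal/mol. Now the other solvent: going from the gas phase to a conductor-like polarizable continuum model of acetonitrile at B3LYP-D3(BJ)/def2-SVP, in electronic energy, raises the barrier, counted from the separated molecules, by 2.7 kcal/mol. And its second model: going from the gas phase to the SMD (solvation model based on density) continuum model of acetonitrile at B3LYP-D3(BJ)/def2-SVP, in electronic energy, raises the barrier, counted from the separated molecules, by 3.3 kcal/mol.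

Where does the step lead? The step has a reaction energy of -38.9 kcal/mol in electronic energy between the minima at the two ends of the path at ωB97M-V/def2-TZVP//B3LYP-D3(BJ)/def2-SVP in the gas phase. The path shows a reaction energy of -27.8 kcal/mol in electronic energy between the minima at the two ends of the path at B3LYP-D3(BJ)/def2-SVP in the gas phase.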